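Notes to self on the closure of `[H]/N=C/C=C(N)N` to `NC1(N)[C@@H]2N[C@@H]21`, labelled as `[H]/[N:1]=[CH:7]/[CH:6]=[C:8](N)N>>N[C:8]1(N)[C@H:6]2[NH:1][C@H:7]21`.

What the drawing says about the reacting atoms. C8 carries two amino groups and sits at one end of the chain. C6 is its neighbour, a carbon with one hydrogen. C7 comes next, also with one hydrogen, and N1 is the imine nitrogen at the other end, bearing its own hydrogen. The chain therefore reads C8, C6, C7, N1, with a double bond at each end and the single bond from C6 to C7 in the middle.

In the product that middle bond is kept and is shared by two three-membered rings. One ring holds C8, C6 and C7, the other holds C6, N1 and C7. To get there, C8-C7 forms and C6-N1 forms. C8-C6 drops to a single bond, and C7-N1 drops to a single bond as well. The amino groups stay on C8 throughout, and N1 keeps its hydrogen.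

At the saddle point the reacting atoms form a ring of four atoms. The saddle point and the minima on both sides were optimised at B3LYP-D3(BJ)/def2-SVP in the gas phase; the other levels are single points on those structures.

Questions to keep in mind. How high is the barrier at the geometry's own level? What does each of the other levels give for it? What do they give for the reaction energy? Which way does each shift go, and by how much?

Convention before any number: barriers are counted from the minimum at the reactant end of the path; unless something else is named they are given in electronic energy, in the gas phase, at B3LYP-D3(BJ)/def2-SVP.

Barriers, level by level: keeping the structures of the saddle point and of the minima on both sides as B3LYP-D3(BJ)/def2-SVP gave them, the barrier in electronic energy above the minimum at the reactant end of the path in the gas phase is 89.8 kcal/mol at B3LYP-D3(BJ)/def2-SVP, 90.2 kcal/mol at B3LYP/def2-SVP, 88.0 kcal/mol at M06-2X/def2-TZVP and 88.2 kcal/mol at ωB97M-V/def2-TZVP.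

Reaction energies next. The optimisation level itself gives a reaction energy of 60.7 kcal/mol in electronic energy between the minima at the two ends of the path at B3LYP-D3(BJ)/def2-SVP in the gas phase. Taking away the dispersion term leaves a reaction energy of 60.7 kcal/mol in electronic energy between the minima at the two ends of the path at B3LYP/def2-SVP//B3LYP-D3(BJ)/def2-SVP in the gas phase. Then comes a reaction energy of 51.0 kcal/mol in electronic energy between the minima at the two ends of the path at M06-2X/def2-TZVP//B3LYP-D3(BJ)/def2-SVP in the gas phase. The remaining single point yields a reaction energy of 53.8 kcal/mol in electronic energy between the minima at the two ends of the path at ωB97M-V/def2-TZVP//B3LYP-D3(BJ)/def2-SVP in the gas phase.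

Now the shifts of the barrier, same order of levels. In electronic energy in the gas phase, the change from B3LYP-D3(BJ)/def2-SVP to B3LYP/def2-SVP//B3LYP-D3(BJ)/def2-SVP moves the barrier, counted from the minimum at the reactant end of the path, by 0.4 kcal/mol, which counts as about the same. In electronic energy in the gas phase, the change from B3LYP-D3(BJ)/def2-SVP to M06-2X/def2-TZVP//B3LYP-D3(BJ)/def2-SVP lowers the barrier, counted from the minimum at the reactant end of the path, by 1.8 kcal/mol. In electronic energy in the gas phase, the change from B3LYP-D3(BJ)/def2-SVP to ωB97M-V/def2-TZVP//B3LYP-D3(BJ)/def2-SVP lowers the barrier, counted from the minimum at the reactant end of the path, by 1.6 kcal/mol.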